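Take the bonds to be made and broken, by their labels, in this reaction: `C=CC[N+:4](=[CH2:2])[O-:8].C1CC1[C:6]#[CH:1]>>C=CC[N:4]1[CH2:2][C:6](C2CC2)=[CH:1][O:8]1`. As drawn, from left to right, this step is a 1,3-dipolar cycloaddition of a nitrone to an alkyne.

What do you have on the left? `C=CC[N+:4](=[CH2:2])[O-:8]` is the nitrone: N4 carries the formal positive charge, a double bond to C2 and a single bond to O8, and O8 carries the formal negative charge. `[CH:1]#[C:6]C1CC1` is the alkyne, with a triple bond between C1 and C6. And on the right? One molecule, `C=CC[N:4]1[CH2:2][C:6](C2CC2)=[CH:1][O:8]1`, with a five-membered ring of N4, C2, C6, C1 and O8 and with no formal charges.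

Which bonds are new on the product side? C2-C6 forms, and O8-C1 forms. Which bonds are gone? No bond breaks outright. C2-N4 drops to a single bond, and C6-C1 drops from a triple to a double bond.

What sits at the reacting atoms? C2 carries two hydrogens and C1 carries one. C6 carries the cyclopropyl group and no hydrogen. N4 carries the allyl group. O8 has no substituent of its own: its two bonds in the product go to N4 and C1.

By reaction energy is meant the difference between the separate, relaxed molecules of the two sides; only the level of the energy changes: the geometries are those of B3LYP-D3(BJ)/def2-SVP; all energies are electronic energies in the gas phase. This step's reaction energy reads -43.0 kcal/mol at B3LYP/def2-SVP and -49.2 kcal/mol at B3LYP-D3(BJ)/def2-SVP: the reaction energy shifts by -6.2 kcal/mol. In this class, with 416 steps counted, the shift has its median at -6.9 kcal/mol; -8.7 kcal/mol to -5.4 kcal/mol holds eight of ten; this step is among those counted and lies inside that span. With a further step of this class in hand, take 6.9 kcal/mol off the value at B3LYP/def2-SVP, and the result estimates its reaction energy at B3LYP-D3(BJ)/def2-SVP, give or take 1.8 kcal/mol (how far the span above reaches from its median); it is the shift's spread that the margin measures: how near either level comes to the true value is another matter. This step by the rule: -43.0 kcal/mol less 6.9 kcal/mol comes to -49.9 kcal/mol, against -49.2 kcal/mol at B3LYP-D3(BJ)/def2-SVP; the difference, 0.7 kcal/mol, is inside the margin.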